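The drawn structure is `[H]/N=C1\S/[C:5](=[CH:12]\[c:11]2[c:4](-[c:7]3[cH:6]ccc[c:8]3[F:1])[n:3][nH][cH:10]2)C(=O)N1c1nccs1`. Both geometries and energies were obtained with OrbMol v2, a neural network potential. The walk begins at the far end, at an aromatic five-membered ring holding one sulfur and one nitrogen. Its carbon between those heteroatoms is bonded to the nitrogen of a second five-membered ring. That ring also holds a sulfur, a carbonyl carbon beside the nitrogen, and a carbon between nitrogen and sulfur that carries an exocyclic imine with its hydrogen. The remaining ring atom, C5, lies between the sulfur and the carbonyl carbon. From C5 an exocyclic double bond runs to C12, which carries H12 and is bonded to C11. C11 belongs to a pyrazole; going round, the ring runs through C4, N3, the nitrogen bearing hydrogen and C10, and back to C11. C4 holds the last substituent, a six-membered aromatic ring entered at C7, where C7 sits between C6 and C8. The bond C4-C7 joins the pyrazole to that ring, and the motion lies there.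

No bond forms or breaks: this is the passage of two joined aromatic rings through one plane. Of the four atoms beside the axis, N3 is bare, C11 bears an alkene or imine carbon, C6 bears a hydrogen and C8 bears a fluorine. Going through the plane brings C11 past C6 and N3 past C8. A second flat form, C11 beside C8, was left out.

The drawing leaves several things open. How far from the plane do the rings lie at the ends of the path, and how far at the top? How near do the passing atoms come? Does the bond C4-C7 or the angle at C7 give way? What does the passage cost, and do the ends come out level?

The shape comes first. At the top of the barrier the twist about C4-C7 comes to 11°; it is about 55° in the starting form and about 55° in the final form. At the top of the barrier the dihedral angle C11-C4-C7-C8 comes to 167°. At the top of the barrier, where C11 meets C6, H12···H6 is down to 1.97 Å. Where N3 passes C8, N3···F1 closes to 2.63 Å at the top of the barrier. At the top of the barrier C4-C7 is 1.48 Å; it is 1.47 Å in the starting form and 1.47 Å in the final form. The angle C4-C7-C6 keeps the value 121° from start to end. C12-C11 turns as well on the way.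

The energies come last. Gas-phase electronic energy is meant, counted from the first minimum. The passage carries a barrier of 5.0 kcal/mol. A single starting conformer stands behind the barrier. End minus start comes to 0.0 kcal/mol, and the two count as level. The potential imitates ωB97M-V in def2-TZVPD.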